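`CC(=O)O/[CH:3]=[CH:7]/[CH:2]=[CH2:4].C[C:8](c1ccco1)=[S:9]>>CC(=O)O[C@@H:3]1[CH:7]=[CH:2][CH2:4][C@:8](C)(c2ccco2)[S:9]1`

`CO/[CH:3]=[CH:7]/[CH:2]=[CH2:4].C[C:8](c1ccco1)=[S:9]>>CO[C@@H:3]1[CH:7]=[CH:2][CH2:4][C@:8](C)(c2ccco2)[S:9]1`

Read from left to right, both reactions drawn here are of one class: each is a hetero-Diels-Alder reaction of a diene with a thiocarbonyl compound.

In both reactions the thiocarbonyl partner is the same molecule, `C[C:8](=[S:9])c1ccco1`: a methyl group and a furan ring stand on C8, and C8 carries a double bond to the sulfur atom S9. The diene in both reactions has the same four-carbon chain, running C4, C2, C7, C3, with double bonds at C4-C2 and C7-C3 and a single bond at C2-C7. C4 is an unsubstituted methylene end, and C3 is the opposite end of the chain. Two bonds form in each reaction. C4-C8 forms between the methylene end and the thiocarbonyl carbon, and C3-S9 forms between the other end of the chain and the sulfur atom. No bond breaks. C4-C2 drops to a single bond, C7-C3 drops to a single bond, and C8-S9 drops to a single bond. C2-C7 rises to a double bond.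

The one group that is changed stands on C3. In the acetoxy member the diene is `[CH2:4]=[CH:2]/[CH:7]=[CH:3]/OC(C)=O`, with an acetoxy group on C3; in the methoxy member it is `[CH2:4]=[CH:2]/[CH:7]=[CH:3]/OC`, with a methoxy group on C3. Each group is joined to C3 through an oxygen atom. C3 is an end of the new bond C3-S9, so the group sits directly on a reacting atom.

The product of the acetoxy member is `CC(=O)O[C@@H:3]1[CH:7]=[CH:2][CH2:4][C@:8](C)(c2ccco2)[S:9]1`, and that of the methoxy member is `CO[C@@H:3]1[CH:7]=[CH:2][CH2:4][C@:8](C)(c2ccco2)[S:9]1`. Each product is a six-membered ring of one sulfur atom and five carbon atoms, with one double bond in the ring. S9 links C3, which keeps the changed group, to C8, which keeps the methyl group and the furan ring.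

Both members' barriers are counted from the separated molecules; gaps of 1.0 kcal/mol or less are left uncalled; no structure is optimised anew in the solvent model: the geometries are the gas-phase ones; the numbers compared are electronic energies at B3LYP-D3(BJ)/def2-SVP.

The barriers in the gas phase are 7.9 kcal/mol for the acetoxy member and 7.2 kcal/mol for the methoxy member; at 0.7 kcal/mol apart the two are too close to call.

The acetoxy member's barrier stands at 8.9 kcal/mol and the methoxy member's at 7.8 kcal/mol in a conductor-like polarizable continuum model of acetonitrile, a gap of 1.1 kcal/mol with the methoxy member as the lower.

Set against the gas phase, the conductor-like model of acetonitrile moves the acetoxy member's barrier by +1.0 kcal/mol and the methoxy member's by +0.6 kcal/mol; the gap, the methoxy member's barrier less the acetoxy member's, goes from -0.7 kcal/mol to -1.1 kcal/mol: a move of 0.4 kcal/mol.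

For the 80 pairs counted in this class, which 107 reactions make up, the median size of a barrier's move is 0.8 kcal/mol, that of a gap's move 0.4 kcal/mol; 0.7 kcal/mol or less is the move of eight gaps in ten; taken over the 57 pairs whose gap is called in the gas phase: the same order in the conductor-like model of acetonitrile in 55, the other order in none, too close to call in 2; this pair is one of those counted.

Turning to a further pair of the class, take the gap in the gas phase as the estimate of the gap in the conductor-like model of acetonitrile, usually to within 0.7 kcal/mol; the barriers themselves move at least twice as far: 0.8 kcal/mol in the median against 0.4 kcal/mol; these numbers are on the change of medium alone, not on how true the continuum model is.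

Here the gap moves by 0.4 kcal/mol, which is within the allowance of 0.7 kcal/mol; the order of the two is too close to call in the gas phase and called in the conductor-like model of acetonitrile, with the methoxy member the lower.

How often such an estimate holds was counted on some computed cases of the class; for further cases it may hold less often.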